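Begin with me at the reactant end of the path, before any bond has started to change. You have two molecules in front of you, and this is the step with the reacting atoms labelled: `O=c1o[cH:3][c:1](C(F)(F)F)[cH:5][cH:7]1.CO[C:9]#[CH:4]>>CO[C:9]1=[CH:4][C@@H:3]2OC(=O)[C@H:7]1[CH:5]=[C:1]2C(F)(F)F`. What kind of step is it?

The step drawn here, read from left to right, is a Diels-Alder reaction of a 2-pyrone with an alkyne.

Now take the two molecules one at a time. On the left stands the pyrone, a six-membered ring. Walk round it with me. The carbonyl carbon is bonded to the ring oxygen, the ring oxygen to C3, C3 to C1, C1 to C5, C5 to C7, and C7 back to the carbonyl carbon. C3, C5 and C7 each carry a hydrogen, and C1 carries the trifluoromethyl group. The alkyne has two labelled atoms: C9 carries the methoxy group, and C4 is the terminal carbon, with its one hydrogen.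

Which atoms meet? Read it off the product. C7 is bonded to C9 there, and C3 to C4. So two bonds form, C7-C9 and C3-C4, and you will find no bond that breaks in this step.

What do the reacting atoms bear? C3 holds the ring oxygen and a hydrogen, and its neighbour C1 holds the trifluoromethyl group. C7 holds a hydrogen and stands next to the carbonyl carbon. On the alkyne, the methoxy group sits on C9, the atom that joins C7, and the hydrogen sits on C4, the atom that joins C3.

What happens to the remaining bonds? Draw the pyrone with its double bonds at C1-C3 and C7-C5. C1-C3 drops to a single bond. C7-C5 drops to a single bond as well. C5-C1 rises to a double bond. In the alkyne, C9-C4 drops from a triple to a double bond.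

Where does that leave you at the product end? C3 and C7 are now bridgeheads, each with four single bonds, and three bridges link them: C4 and C9 with their double bond, C1 and C5 with theirs, and the ring oxygen with the carbonyl carbon. The methoxy group stays on C9, and the trifluoromethyl group stays on C1.

Counted from the complex of the two partners, the energies are electronic, at B3LYP-D3(BJ)/def2-SVP in the gas phase; how far a bond has come is measured by the share made of its change in Wiberg bond order from end to end of the path. This step's barrier is 23.2 kcal/mol and its reaction energy -36.4 kcal/mol. The saddle point has C7-C9 at 2.90 Å (bond order 0.13) and C3-C4 at 1.89 Å (bond order 0.53). 33%: so far, on the mean, the two forming bonds have come at the saddle point; over 157 steps of the class, computed alike, the median is 33%, and the middle eight tenths run from 31% to 35%: this step lies inside that span. Of these steps the half with a reaction energy of -31.9 kcal/mol or under has its saddle points at a median of 32%, the other half at 34%: in this class the bonds have come less far at the saddle points of the more downhill steps; this step is of the more downhill half. Its class beside two others computed alike, in the order of their median reaction energies; each gives that median and the median of how far the bonds have come at the saddle points: a 1,3-dipolar cycloaddition of a nitrile imine to a nitrile, 47 steps: -78.0 kcal/mol, 17%; this step's class, 157 steps: -31.9 kcal/mol, 33%; a [1,5]-sigmatropic shift of a silyl group around a cyclopentadiene ring, 218 steps: +1.8 kcal/mol, 51%. In this step's class the bonds have come within 2 points of the class's median in eight of ten or more of the steps: so much to allow for on a next step of the class; less far the more downhill that next step is.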